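For the step `COC(=O)[C:5](S(C)(=O)=O)=[N+:4]=[N-:6].c1cc([C:8]#[CH:2])ccn1>>COC(=O)[C@@:5]1(S(C)(=O)=O)[N:4]=[N:6][C:8](c2ccncc2)=[CH:2]1`, which bonds are made and broken, and how large is its barrier?

The step drawn here, read from left to right, is a 1,3-dipolar cycloaddition of a diazo compound to an alkyne.

Two bonds have to be made, C5-C2 and N6-C8. No bond has to be broken outright; the other changes are changes of bond order. In the drawn structures, C5-N4 drops to a single bond and C2-C8 drops to a double bond.

The diazo compound holds a chain of three atoms, C5, N4 and N6. C5 is double-bonded to N4, and N4 is double-bonded to N6. N4 carries the formal positive charge and N6 the formal negative charge. C5, the carbon end of the chain, bears a methyl ester group, joined through its carbonyl carbon, and a methylsulfonyl group, joined through sulfur. It bears no hydrogen. N6 is the terminal atom of the chain and bears no substituent.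

The alkyne is terminal: C8 and C2 are joined by a triple bond, and C2 bears one hydrogen. C8 bears a six-membered pyridine ring, attached at the ring carbon opposite the ring nitrogen.

The new bonds therefore join the carbon end of the chain to the alkyne carbon that bears hydrogen, and the terminal nitrogen to the alkyne carbon that bears the pyridine ring.

The product holds one new five-membered ring, in the order C5, N4, N6, C8, C2. C5 is now a saturated ring carbon and a stereocentre, bearing the ester and sulfonyl groups. A double bond joins the ring nitrogens N4 and N6, C8 keeps the pyridine ring, and C2 keeps its hydrogen.

Geometries from B3LYP-D3(BJ)/def2-SVP; on them electronic energies in the gas phase, barriers from the separated molecules.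

The barrier of this step: 24.0 kcal/mol at B3LYP/def2-SVP; 15.1 kcal/mol at B3LYP-D3(BJ)/def2-SVP; the move, -8.9 kcal/mol.

Eight of ten of the 226 steps of its class computed alike show a move between -9.7 kcal/mol and -6.2 kcal/mol, with a median of -7.9 kcal/mol: this step lies inside that span.

Add the class's median to a barrier at B3LYP/def2-SVP: in eight of ten or more of these steps the sum lay within 1.8 kcal/mol of the barrier at B3LYP-D3(BJ)/def2-SVP; on a next step of the class allow for as much.

Tried on this step: 16.1 kcal/mol expected, 15.1 kcal/mol found at B3LYP-D3(BJ)/def2-SVP: off by 1.0 kcal/mol, inside the allowance.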